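A: The forecaster thought first of what this step would cost. The reaction as drawn: `C(#N)C1=C(O[C@@](c2cc(OC)c(OC)c(c2)OC)([c:2]2[cH:4][c:7]([O:6][C:5]([CH:10]=[CH2:1])(C)C)c(OC)c[cH:3]2)C1)c1ccc(cc1)Br>>[CH2:1]([CH:10]=[C:5](C)C)[C@@H:4]1[C:7](C(=C[CH:3]=[C:2]1[C@]1(CC(C#N)=C(O1)c1ccc(cc1)Br)c1cc(c(c(c1)OC)OC)OC)OC)=[O:6]`

B: Read the drawing for me before we talk about cost.

A: In the reactant, O6 links the ring carbon C7 to C5. C5 bears two methyl groups and a vinyl group made of C10 and C1. The ring carbon C4 stands between C7 and C2, and C2 carries the carbon shared by the trimethoxyphenyl group and the dihydrofuran ring. In the product, C1 is bonded to C4, and C5 and O6 are no longer bonded. O6 is a carbonyl oxygen on C7, the allyl double bond has moved from C1-C10 to C10-C5, and the six-membered ring is a cyclohexadienone. C1-C4 forms and C5-O6 breaks.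

The step is a Claisen rearrangement of an allyl aryl ether.

B: What did the forecaster count as the cost?

A: The forecaster reasoned that the loss of the intact benzene ring and the breaking of the carbon-oxygen bond would be the two main costs. The two methyl groups on C5 should weaken that bond and stabilise positive character developing at C5.

B: Was anything expected to pull the other way?

A: The forecaster thought the methoxy group next to the ether oxygen would give the emerging carbonyl only a small help. The forecaster argued that the quaternary carbon beside C4 would hinder the approach of C1 and offset some of the gain. The forecaster concluded that the methyl groups would outweigh that offset.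

B: And what about the lengths of the two bonds?

A: The forecaster reasoned that the tertiary centre would let C5-O6 stretch beyond the value for a simple allyl ether. The forecaster thought C1-C4 would remain long because of the hindered ring carbon.

B: Then let us turn to the calculation. What stands behind its numbers?

A: The source of both geometries and energies is OrbMol v2 (a neural network potential). Energies are gas-phase electronic energy, measured from the minimum at the start of the path. The barrier comes from one initial conformer.

B: What are the energies of the step?

A: The step carries a 9.6 kcal/mol reaction energy between the path's two minima. Above the reactant the calculation finds a 35.0 kcal/mol barrier. The blind guess of 30.0 kcal/mol for the barrier proved 5.0 kcal/mol too low.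

B: How do the bonds of the six atoms look at the transition state?

A: Wiberg bond orders were computed with GFN2-xTB. The ring bonds show a C7-C4 bond order of 1.21 in the transition structure, a C4-C2 bond order of 1.24 and a C2-C3 bond order of 1.55. The bond from the ring to oxygen carries an O6-C7 bond order of 1.48. The allyl part carries a C1-C10 bond order of 1.48 and a C10-C5 bond order of 1.41.

B: Now the bond that breaks, C5-O6.

A: Its atoms share a C5-O6 bond order of 0.24. The computed geometries give C5-O6 of length 1.46 Å at the path's start and a C5-O6 distance of 2.16 Å at the saddle. The guess of 2.40 Å for C5-O6 proved 0.24 Å too long.

B: And the bond that forms, C1-C4?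

A: Those two atoms share a C1-C4 bond order of 0.32. The optimised structures have a C1-C4 separation of 1.57 Å at the end of the path and a C1-C4 distance of 2.19 Å at the saddle. The forecast of 2.50 Å for C1-C4 turned out 0.31 Å too long. The potential approximates ωB97M-V in def2-TZVPD. To agree with DFT on steps of this kind, the energy of the saddle point was lowered by three tenths of a kcal/mol.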